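`C[N+:9](=[CH2:6])[C-:7](c1ccncc1)[CH:3]=[C:5](C)[CH3:10]>>C[N:9]([CH3:6])/[C:7](c1ccncc1)=[CH:3]\[C:5](C)=[CH2:10]`

`CC[C-:7]([N+:9](C)=[CH2:6])[CH:3]=[C:5](C)[CH3:10]>>CC/[C:7]([N:9](C)[CH3:6])=[CH:3]/[C:5](C)=[CH2:10]`

One class holds both reactions shown: taken from left to right as drawn, either one is a [1,6] shift of hydrogen from a methyl group, cis to the dipole on the far carbon of the vinyl group, to the methylene end of a vinyl azomethine ylide, giving an N-methyl-1-aminodiene.

The 4-pyridyl member and the ethyl member share one reacting skeleton, with the same labels on its atoms. On the left-hand side of each, N9 carries a positive formal charge, a methyl group and a double bond to the methylene carbon C6, and it is joined to C7, which carries a negative formal charge. C7 is bonded to C3, C3 is double-bonded to C5, and C5 holds two methyl groups, one of them the carbon C10 with its hydrogen H10. On the right-hand side both formal charges are gone, N9 bears two methyl groups, and C10 is a methylene end. H10-C6 forms and H10-C10 breaks. C3-C7 rises to a double bond, and so does C10-C5, while C5-C3 drops to a single bond, as does N9-C6. The one changed group stands on C7: a 4-pyridyl ring, joined through a ring carbon, in the 4-pyridyl member, and an ethyl group in the ethyl member. On both sides of each reaction it sits on C7, an atom of the C3-C7 bond, next to N9 and C3; C6 and C10, the atoms that hold H10 on either side, lie further off.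

Reaction energies are ranked with their signs, the more negative being the lower, and not ranked at 1.0 kcal/mol or less apart; reactants and products keep the structures optimised at B3LYP-D3(BJ)/def2-SVP, at whichever level their energy is computed; right-hand side less left-hand side, taken between the reactant and the product, each at its lowest located minimum: that is either member's reaction energy; what is compared throughout is the electronic reaction energy in the gas phase.

Taken at B3LYP/def2-SVP, the reaction energy is -17.7 kcal/mol in the 4-pyridyl member's case and -20.3 kcal/mol in the ethyl member's; the difference comes to 2.6 kcal/mol, and the lower value belongs to the ethyl member.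

At B3LYP-D3(BJ)/def2-SVP the reaction energy of the 4-pyridyl member is -17.3 kcal/mol and that of the ethyl member -20.5 kcal/mol; the difference comes to 3.2 kcal/mol, and the lower value belongs to the ethyl member.

The difference, the ethyl member's reaction energy less the 4-pyridyl member's, is what a formal exchange would cost or give: the ethyl member's reaction forwards together with the 4-pyridyl member's backwards.

The shifts from B3LYP/def2-SVP to B3LYP-D3(BJ)/def2-SVP are +0.4 kcal/mol (the 4-pyridyl member) and -0.2 kcal/mol (the ethyl member); the difference between the two changes by 0.6 kcal/mol, from -2.6 kcal/mol to -3.2 kcal/mol.

The count for this class covers 58 pairs built from 63 reactions: by size, reaction energies shift by 1.0 kcal/mol in the median and differences change by 0.4 kcal/mol; eight in ten differences change by no more than 1.0 kcal/mol; 50 pairs can be ranked at B3LYP/def2-SVP, and at B3LYP-D3(BJ)/def2-SVP the ranking is unchanged in 49, reversed in none and lost, as too close, in 1; this pair is one of the pairs counted for the class.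

For a pair of the class that was not counted, the difference at B3LYP-D3(BJ)/def2-SVP can be put equal to the one at B3LYP/def2-SVP, a rule that is off by 1.0 kcal/mol or less eight times out of ten; the ranking is kept in 49 of 50 ranked pairs; single reaction energies are shifted at least twice as much, 1.0 kcal/mol against 0.4 kcal/mol in the median; whether either level is right in itself, these counts do not say.

In this pair the difference changes by 0.6 kcal/mol, within the rule's 1.0 kcal/mol; the ranking is the same both times: the ethyl member lies lower at B3LYP/def2-SVP and at B3LYP-D3(BJ)/def2-SVP.

How often such an estimate holds was counted on some computed cases of the class; for further cases it may hold less often.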